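Two methylene ends carry the reacting atoms in `C[C:3](=[CH2:1])[CH-:4][N+:8](CC#N)=[CH2:6]>>C[C:3]1=[CH:4][N:8](CC#N)[CH2:6][CH2:1]1`. C1 is doubly bonded to C3, which bears a methyl group, and C6 is doubly bonded to the positively charged N8, which bears a cyanomethyl group. Between C3 and N8 stands C4, a carbon with one hydrogen and a formal negative charge. As drawn, from left to right, this step is a 1,5-electrocyclisation of a C-vinyl azomethine ylide. The drawn product holds a five-membered ring of C1, C3, C4, N8 and C6. The new bond that closes this ring is C6-C1. In the same step, C3-C1 and N8-C6 each drop to a single bond, and C4-C3 rises to a double bond. The drawing leaves open how these changes stand relative to one another at the transition state. Bond orders are Wiberg bond orders in the IAO basis and charges are IAO charges, at B3LYP-D3(BJ)/def2-SVP. How far apart are C6 and C1 at that point, and how far has their bond come? The calculation finds a C6-C1 distance of 2.51 Å at the transition state, and the closed ring has a C6-C1 distance of 1.54 Å at the product end of the path. The new bond shows a C6-C1 bond order of 0.42 at the transition state, and C6-C1 has made 31% of its change in bond order. Around it stand a C4-C3 bond order of 1.45, an N8-C6 bond order of 1.28 and a C3-C1 bond order of 1.45. Do the two methylene carbons differ in what happens to their charge on the way there? The calculation places a charge of -0.34 e on C6 at the reactant end of the path and a charge of -0.27 e on C6 at the transition state. The other end has a charge of -0.35 e on C1 at the reactant end of the path and a charge of -0.35 e on C1 at the transition state. Where does this point lie along the path? The transition state is early, and the path has a single stage. How high is the climb, and where does the step end? Unless something else is named, an energy here is an electronic energy at B3LYP-D3(BJ)/def2-TZVP on geometries from B3LYP-D3(BJ)/def2-SVP in the gas phase, and a barrier is counted from the minimum at the reactant end of the path. The calculation gives a barrier in electronic energy above the minimum at the reactant end of the path at B3LYP-D3(BJ)/def2-TZVP//B3LYP-D3(BJ)/def2-SVP in the gas phase that comes to 10.2 kcal/mol. For the end of the step, the computed value is a -41.0 kcal/mol reaction energy in electronic energy between the minima at the two ends of the path at B3LYP-D3(BJ)/def2-TZVP//B3LYP-D3(BJ)/def2-SVP in the gas phase.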